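A: Start with the drawn molecules, `C[Si](C)(C)C[c:9]1[n:4][s:2][c:5](=O)[o:8]1` and `O=[c:5]1[o:8][c:9](-c2ccc(Cl)cc2)[n:4][s:2]1`. Both are five-membered rings. Going round, the ring runs S2, C5, O8, C9, N4. C5 bears an exocyclic oxygen. C9 bears the group that varies: a (trimethylsilyl)methyl group in the one molecule, a 4-chlorophenyl group in the other. S2 and N4 bear nothing further.

B: What has to happen to these rings?

A: For the (trimethylsilyl)methyl member the step is drawn as `C[Si](C)(C)C[c:9]1[n:4][s:2][c:5](=O)[o:8]1>>C[Si](C)(C)C[C:9]#[N+:4][S-:2].O=[C:5]=[O:8]`. The 4-chlorophenyl member is drawn the same way, with its own group on C9: `O=[c:5]1[o:8][c:9](-c2ccc(Cl)cc2)[n:4][s:2]1>>O=[C:5]=[O:8].Clc1ccc([C:9]#[N+:4][S-:2])cc1`. Two bonds break, C9-O8 and S2-C5, and the ring is gone. C5 ends up with O8 and the exocyclic oxygen in carbon dioxide, with C5-O8 drawn double. The other product is a chain with C9, N4 and S2 in a row, and C9-N4 is drawn triple.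

B: Then the change sits directly on a reacting atom. C9 is one end of C9-O8, a bond that breaks, and the group stays on C9. S2-C5, the other bond that breaks, has neither atom bonded to C9. What does swapping the group do to the barrier? And what happens at each transition state?

A: Take the barrier. Unless something else is named, an energy here is an electronic energy at ωB97M-V/def2-TZVP on geometries from B3LYP-D3(BJ)/def2-SVP in the gas phase, and a barrier is counted from the reactant at its lowest located minimum. In the calculation, from the 4-chlorophenyl member to the (trimethylsilyl)methyl member the barrier in electronic energy above the reactant at its lowest located minimum at ωB97M-V/def2-TZVP//B3LYP-D3(BJ)/def2-SVP in the gas phase goes down by 5.3 kcal/mol, from 42.0 kcal/mol to 36.7 kcal/mol.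

B: Now the transition states. What do you use to say how a bond stands there?

A: Bond orders are Wiberg bond orders in the IAO basis, at B3LYP-D3(BJ)/def2-SVP.

B: Then begin at the bond on C9. Has C9-O8 come further than S2-C5 in each member?

A: At the transition state of the 4-chlorophenyl member, C9-O8 is further along than S2-C5, and at the transition state of the (trimethylsilyl)methyl member, C9-O8 is further along than S2-C5.

B: Set the two members side by side. What of the length of C9-O8, the length of S2-C5, and how evenly the two bonds go?

A: In the optimised structures, the two members are about the same in the C9-O8 distance, the S2-C5 distance, the mean share of their change in bond order that the two breaking bonds have made and the synchronicity, all at the transition state.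

B: Where on the path do these saddle points lie?

A: The transition state is late in both members.

B: And the far end of the step, with the ring gone and the two molecules apart?

A: For that end, the reaction energy in electronic energy between the separate, relaxed molecules of the two sides at ωB97M-V/def2-TZVP//B3LYP-D3(BJ)/def2-SVP in the gas phase for the 4-chlorophenyl member, 22.3 kcal/mol, is higher than that for the (trimethylsilyl)methyl member, 20.4 kcal/mol.

B: Last, how do the two barriers stand at the level used for the geometries?

A: The barrier in electronic energy above the reactant at its lowest located minimum at B3LYP-D3(BJ)/def2-SVP in the gas phase for the 4-chlorophenyl member, 34.2 kcal/mol, is higher than that for the (trimethylsilyl)methyl member, 30.8 kcal/mol.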